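The reactant side holds two molecules: a diazomethane carrying a trimethylsilyl group on its carbon, and an enal whose carbon-carbon double bond bears a methyl group at one end and the aldehyde group at the other.

`C[Si](C)(C)[CH:2]=[N+:9]=[N-:5].C/[CH:8]=[CH:1]/C=O>>C[Si](C)(C)[C@@H:2]1[N:9]=[N:5][C@@H:8](C)[C@@H:1]1C=O`

As drawn, C2-C1 forms and N5-C8 forms, and the product is a five-membered ring with a nitrogen-nitrogen double bond. In the calculation, at the reactant end of the path the two partners lie side by side in one complex.

Reactant end of the path, transition state, product end: in that order, the Wiberg orders (IAO basis, at B3LYP-D3(BJ)/def2-SVP) of the bonds that change: C2-C1 0.00, 0.36, 0.95; N5-C8 0.00, 0.42, 0.97; C2-N9 1.47, 1.32, 1.01; C1-C8 1.82, 1.40, 0.97; N9-N5 2.32, 2.19, 1.95.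

C2-C1 joins the silyl-bearing carbon of the diazo compound to the alkene carbon next to the aldehyde group. In the mode that belongs to the single imaginary frequency of 434i cm-1 at the transition state, C2-C1 has the largest share of the stretching of the two forming bonds: 54%.

Atom by atom, the IAO charge, at B3LYP-D3(BJ)/def2-SVP, in e at the reactant end of the path, the transition state, the product end: C2 -0.54, -0.38, -0.31; N9 0.24, 0.11, -0.10; N5 -0.19, -0.12, -0.12; C1 -0.19, -0.22, -0.19; C8 -0.06, -0.10, -0.03.

N9 is the central nitrogen of the diazo group, drawn with a formal positive charge and bonded to C2 on one side and to the terminal nitrogen N5 on the other. For this atom, on the way to the transition state N9 has become more negative by 0.13 e: the largest such shift among the labelled atoms. C2 is the carbon of the diazo compound that holds the trimethylsilyl group and one hydrogen. At this carbon, on the way to the transition state C2 has become more positive by 0.16 e: the largest such shift among the labelled atoms. About half of the shift in charge on the labelled atoms is done by the transition state. Reactant end of the path, transition state, product end: in that order, the sum of the Wiberg orders of the changing bonds that end at one atom: N9 (C2-N9 and N9-N5): 3.79, 3.51, 2.96, the transition state's neither the lowest nor the highest of the three by as much as 0.10; C2 (C2-C1 and C2-N9): 1.47, 1.68, 1.96, the transition state's neither the lowest nor the highest of the three by as much as 0.10.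

For the passage through the five-membered arrangement of the reacting atoms, with the aldehyde carbonyl group s-trans to the reacting C1-C8 double bond, the computed result is a barrier in electronic energy above the separated molecules at ωB97M-V/def2-TZVP//B3LYP-D3(BJ)/def2-SVP in the gas phase that comes to 16.5 kcal/mol.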